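`C[C:9]#[N+:1][S-:5].c1coc([C:4]2=[CH:8]CCC2)n1`

Start with what the drawing hands you, the groups on and beside the reacting atoms: a methyl group on C9, an oxazole ring on C4, one hydrogen on C8, in this reaction: `C[C:9]#[N+:1][S-:5].c1coc([C:4]2=[CH:8]CCC2)n1>>C[C:9]1=[N:1][S:5][C@@H:8]2CCC[C@:4]12c1ncco1`. As drawn, from left to right, this step is a 1,3-dipolar cycloaddition of a nitrile sulfide to an alkene. What is the molecule on the left? Read `C[C:9]#[N+:1][S-:5]` along its chain: C9 carries the methyl group and a triple bond to N1, and S5 hangs on N1, with the formal positive charge on N1 and the formal negative charge on S5. And its partner? In `c1coc([C:4]2=[CH:8]CCC2)n1` a cyclopentene ring has its double bond between C4 and C8. C4 bears the oxazole ring, attached through the ring carbon that lies between the ring oxygen and the ring nitrogen, and it has a methylene group of the cyclopentene as its other neighbour. C8 bears a hydrogen and a methylene group. Which bonds change? You can see that C9 and S5 are the two ends of the chain of C9, N1 and S5. C9-C4 forms, and S5-C8 forms. C4-C8 drops to a single bond. C9-N1, triple in the nitrile sulfide, is a double bond in the product, and the formal charges on N1 and S5 are gone. What is new in `C[C:9]1=[N:1][S:5][C@@H:8]2CCC[C@:4]12c1ncco1`? You now have a five-membered ring of C9, N1, S5, C8 and C4, fused to the carbon ring along C4-C8. C4 has become a quaternary carbon that bears the oxazole ring and C9; C8 bears S5 and its hydrogen; C9 bears its methyl group. Both barriers count from the separated molecules, at B3LYP-D3(BJ)/def2-SVP in the gas phase, with geometries and harmonic frequencies of that level; in this class two molecules meet at the saddle point. Zero-point energy is what a molecule's vibrations keep at absolute zero; a barrier takes in its change from starting point to saddle point. In electronic energy 2.3 kcal/mol, with zero-point energy 3.5 kcal/mol: this reaction's correction comes to +1.2 kcal/mol. Over 491 counted reactions of the class: a median of +1.0 kcal/mol, +0.7 kcal/mol to +1.3 kcal/mol for four in five. Adding 1.0 kcal/mol to the electronic barrier of each of these reactions gave the one with zero-point energy to within 0.3 kcal/mol in at least four cases in five: the margin to keep. For this reaction the sum is 3.3 kcal/mol, the computed barrier 3.5 kcal/mol: a gap of 0.2 kcal/mol, inside the margin.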